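`C[O:2][C:6][CH2:3]c1ccccn1`

I start with the groups. C6 carries the methoxy group through O2, and its only other neighbour is C3. C3 carries two hydrogens, one of them H3, and a pyridine ring joined at the carbon next to the ring nitrogen. Here is the step as drawn: `C[O:2][C:6][CH2:3]c1ccccn1>>C[O:2]/[CH:6]=[CH:3]\c1ccccn1`. The step drawn here, read from left to right, is a 1,2-shift of hydrogen in a singlet carbene. I read the changes off the drawing. H3-C6 forms and H3-C3 breaks. C3-C6 rises to a double bond.

That gives me my questions. How high is the saddle point? Does its height change with the kind of energy? Does it change with the level of theory, or around a continuum? Where does the step end?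

I fix my convention now: unless something else is named, an energy here is an electronic energy at ωB97M-V/def2-TZVP on geometries from B3LYP-D3(BJ)/def2-SVP in the gas phase and a barrier is counted from the reactant at its lowest located minimum. I begin with the bare electronic climb, and the calculation gives a barrier of 27.0 kcal/mol in electronic energy above the reactant at its lowest located minimum at ωB97M-V/def2-TZVP//B3LYP-D3(BJ)/def2-SVP in the gas phase.

Now I go through the kinds of energy one at a time. With zero-point energy included, I get a barrier of 24.4 kcal/mol in electronic energy with zero-point energy above the reactant at its lowest located minimum at ωB97M-V/def2-TZVP//B3LYP-D3(BJ)/def2-SVP in the gas phase. Enthalpy is next, and it gives a barrier of 24.3 kcal/mol in enthalpy above the reactant at its lowest located minimum at ωB97M-V/def2-TZVP//B3LYP-D3(BJ)/def2-SVP in the gas phase. Then I turn to free energy, where the step has a barrier of 24.5 kcal/mol in free energy (harmonic, 1 atm) above the reactant at its lowest located minimum at ωB97M-V/def2-TZVP//B3LYP-D3(BJ)/def2-SVP in the gas phase. I change the standard state and write down a barrier of 24.5 kcal/mol in free energy (harmonic, 1 M) above the reactant at its lowest located minimum at ωB97M-V/def2-TZVP//B3LYP-D3(BJ)/def2-SVP in the gas phase.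

The soft vibrations are next. The treatment of low modes after Grimme places each vibration's entropy between that of a harmonic oscillator and that of a free rotor, nearer the rotor the softer the vibration, while zero-point energy and enthalpy stay harmonic. With that treatment, the step has a barrier of 24.5 kcal/mol in free energy (low modes after Grimme, 1 atm) above the reactant at its lowest located minimum at ωB97M-V/def2-TZVP//B3LYP-D3(BJ)/def2-SVP in the gas phase. Changing the standard state once more, I note a barrier of 24.5 kcal/mol in free energy (low modes after Grimme, 1 M) above the reactant at its lowest located minimum at ωB97M-V/def2-TZVP//B3LYP-D3(BJ)/def2-SVP in the gas phase.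

I also want the move to free energy at the level of the geometry itself. There, the barrier, counted from the reactant at its lowest located minimum, falls by 2.5 kcal/mol when free energy (harmonic, 1 atm) takes the place of electronic energy at B3LYP-D3(BJ)/def2-SVP in the gas phase.

Now I hold the geometries still and change the method. Side by side, the barrier in electronic energy above the reactant at its lowest located minimum in the gas phase, always with the saddle point and the minima on both sides as optimised at B3LYP-D3(BJ)/def2-SVP, comes to 25.2 kcal/mol at B3LYP-D3(BJ)/def2-SVP, 26.5 kcal/mol at B3LYP-D3(BJ)/def2-TZVP, 27.8 kcal/mol at M06-2X/6-31G(d), 26.2 kcal/mol at M06-2X/def2-TZVP and 27.0 kcal/mol at ωB97M-V/def2-TZVP. I take the shifts one by one. For the functional of the geometry, with B3LYP-D3(BJ)/def2-SVP as the reference, B3LYP-D3(BJ)/def2-TZVP//B3LYP-D3(BJ)/def2-SVP gives a barrier, counted from the reactant at its lowest located minimum, that is 1.3 kcal/mol higher, in electronic energy in the gas phase. For the second functional, with B3LYP-D3(BJ)/def2-SVP as the reference, M06-2X/6-31G(d)//B3LYP-D3(BJ)/def2-SVP gives a barrier, counted from the reactant at its lowest located minimum, that is 2.6 kcal/mol higher, in electronic energy in the gas phase. Staying with that functional, with B3LYP-D3(BJ)/def2-SVP as the reference, M06-2X/def2-TZVP//B3LYP-D3(BJ)/def2-SVP moves the barrier, counted from the reactant at its lowest located minimum, by no more than 1.0 kcal/mol, in electronic energy in the gas phase: the two values count as about the same.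

Last, I surround the molecule with a continuum. I take four cases in turn. In the opening case, at B3LYP-D3(BJ)/def2-SVP, in electronic energy, a conductor-like polarizable continuum model of acetonitrile in place of the gas phase moves the barrier, counted from the reactant at its lowest located minimum, by 0.5 kcal/mol: the two values count as about the same. In the next, at B3LYP-D3(BJ)/def2-SVP, in electronic energy, the SMD (solvation model based on density) continuum model of acetonitrile in place of the gas phase moves the barrier, counted from the reactant at its lowest located minimum, by 0.8 kcal/mol: the two values count as about the same. In the third, at B3LYP-D3(BJ)/def2-SVP, in electronic energy, a conductor-like polarizable continuum model of toluene in place of the gas phase moves the barrier, counted from the reactant at its lowest located minimum, by 0.2 kcal/mol: the two values count as about the same. In the fourth, at B3LYP-D3(BJ)/def2-SVP, in electronic energy, the SMD (solvation model based on density) continuum model of toluene in place of the gas phase moves the barrier, counted from the reactant at its lowest located minimum, by 0.6 kcal/mol: the two values count as about the same.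

That leaves the end of the path, with the former H3 on C6 and the product `CO/C=C\c1ccccn1` in hand.

The step shows a reaction energy that comes to -49.3 kcal/mol in electronic energy between the minima at the two ends of the path at B3LYP-D3(BJ)/def2-SVP in the gas phase.

The step has a reaction energy that comes to -43.5 kcal/mol in electronic energy between the minima at the two ends of the path at ωB97M-V/def2-TZVP//B3LYP-D3(BJ)/def2-SVP in the gas phase.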